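In `O=C(c1cc2c(cc(O)[cH:4][cH:3]2)cc1)Nc1cccc(Cl)c1.F[C:8](F)F>>C1([C@H:4]([C:8](F)(F)F)[CH:3]c2cc(C(=O)Nc3cccc(Cl)c3)ccc2C=1)O` one bond has to be made, C4-C8, and none is drawn as broken. The change drawn is an addition of a small carbon radical to a ring carbon of a six-membered aromatic ring. C8 carries three fluorines and is the radical carbon of the trifluoromethyl radical. C4 carries a hydrogen and is joined to C3 and to the ring carbon that bears the hydroxyl group. The amide group with its chlorinated phenyl ring sits on the other ring of the fused pair. In the substrate C4-C3 is an aromatic ring bond; in the product C4-C3 drops to a single bond, and C4 bears both its hydrogen and the trifluoromethyl group.

Two questions of geometry come first. How close do C4 and C8 stand at the saddle point, and how far has C4-C3 moved there from its length in the reactant? The transition state has C4-C8 of length 2.22 Å at the saddle point, next to C4-C3 at 1.39 Å at the saddle point. The neighbouring pictures give C4-C3 of length 1.36 Å at the reactant end of the path on one side. The other side shows a C4-C3 length of 1.49 Å at the path's end beside C4-C8 of length 1.54 Å at the product end of the path.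

Two questions of energy remain: how large is the barrier, and where does the product lie? For what follows, energies are gas-phase electronic energy, counted from the isolated molecules. A neural network potential named OrbMol v2 gave the energies and geometries. The calculation gives a barrier of 2.2 kcal/mol. Across the whole step there is a -26.6 kcal/mol reaction energy between the separated, relaxed molecules of both sides. The barrier comes from a single starting conformer. The potential was fitted to ωB97M-V with def2-TZVPD. A fit to DFT on related steps raised the energy of the separated reactants by four tenths of a kcal/mol.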